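`c1cc(c(cc1)[N+]([O-])=O)Sn1c2c(nc1)c(S)nc[n:7]2.c1c(F)ccc(c1)[CH2:9][Br:3]`

Student: When people quote "the barrier" for this step, which number do they mean?

Tutor: Look at the bonds to be made and broken, N7-C9 and C9-Br3, in the reaction as drawn: `c1cc(c(cc1)[N+]([O-])=O)Sn1c2c(nc1)c(S)nc[n:7]2.c1c(F)ccc(c1)[CH2:9][Br:3]>>c1(F)ccc([CH2:9][n+:7]2c3c(ncn3Sc3ccccc3[N+]([O-])=O)c(nc2)S)cc1.[Br-:3]`. N7-C9 forms and C9-Br3 breaks. In the substrate, N7 is a nitrogen of the six-membered ring with two ring bonds, and in the fluorobenzyl bromide, C9 is the methylene carbon that carries Br3. In the product, N7 is bonded to C9 and carries a formal positive charge, and Br3 stands apart as bromide. In kind, the step is a displacement of halide from an alkyl halide by a pyridine-type nitrogen.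

There is one saddle point between these two sides, so let us ask plainly: how high is it? In which kind of energy is that height given? And from which zero is it counted?

Here is our convention: the zero is the isolated molecules, with gas-phase electronic energy, if nothing else is said. Geometries and energies stem from OrbMol v2, which is a neural network potential.

On that convention this step has a barrier of 24.7 kcal/mol, in electronic energy, above the separate molecules. The path began from a single starting conformer.

Now change the kind of energy and go to free energy, with the low modes treated after Grimme. In that treatment the entropy of each vibration lies between that of a harmonic oscillator and that of a free rotor, the softer vibrations nearer the rotor, while zero-point energy and enthalpy stay harmonic. The same saddle point now has a barrier of 39.2 kcal/mol, in free energy (298 K, 1 atm, Grimme's treatment of low modes), above the isolated molecules. Free energy instead of electronic energy raises the barrier counted from the separated molecules by 14.5 kcal/mol.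

Then change the zero. What happens when the substrate and the fluorobenzyl bromide are counted as one bound pair? That zero gives a barrier of 32.4 kcal/mol, in electronic energy, above the two partners' complex. Counting from the complex of the two partners instead of the isolated molecules puts 7.7 kcal/mol on the electronic barrier. Beside it stands a barrier of 32.8 kcal/mol, in free energy, above the two partners' complex. The potential imitates ωB97M-V in def2-TZVPD.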